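Question: what share of their change have the forming and breaking bonds made at the saddle point of `FC(F)(F)O/[CH:8]=[CH:3]/[CH2:6][O:7][CH:1]=[CH2:9]>>FC(F)(F)O[C@@H:8]([CH2:9][CH:1]=[O:7])[CH:3]=[CH2:6]`, and where does that place this step among the steps of its class? The ring of atoms in which the bonds change is, at the saddle point, a chair of six atoms: C8, C3, C6, O7, C1 and C9, closed by the contact between C9 and C8. The reactant `[CH2:9]=[CH:1][O:7][CH2:6]/[CH:3]=[CH:8]/OC(F)(F)F` is an open-chain ether. Its oxygen O7 links two carbon fragments. On one side stands a vinyl group: C1 is bound to O7 and double-bonded to the terminal methylene C9. On the other side stands a chain of three carbons: the methylene C6 is bound to O7 and to C3, and C3 is double-bonded to C8. The product `[CH2:6]=[CH:3][C@H:8]([CH2:9][CH:1]=[O:7])OC(F)(F)F` is an open-chain aldehyde with a terminal vinyl group. In it C1 carries the carbonyl oxygen O7, C9 is a methylene between C1 and C8, and C8 is a stereocentre that joins C9, C3, a hydrogen and the trifluoromethoxy group, while C3 is double-bonded to the methylene C6. The step drawn here, read from left to right, is a Claisen-type [3,3]-sigmatropic rearrangement of an allyl vinyl or allyl aryl ether, sulfide or amine. Read along the chain C9, C1, O7, C6, C3, C8, the step joins the two ends and cuts the middle. The bond C9-C8 forms, and the bond O7-C6 breaks. C1-O7 rises to a double bond, and C6-C3 rises to a double bond. C9-C1 drops to a single bond, and C3-C8 drops to a single bond. One group stands on the reacting atoms beyond hydrogen. C8 carries the trifluoromethoxy group, bound through its oxygen, and one hydrogen. That group has three fluorines on its carbon, and its own bonds stay as drawn on both sides. In the reactant the double bond C3-C8 is drawn trans, with the trifluoromethoxy group and C6 on opposite sides. C3 and C1 carry one hydrogen each, and C6 and C9 carry two hydrogens each. In the product the trifluoromethoxy group stays on C8, one methylene away from the carbonyl carbon C1 and next to the vinyl group. How far a bond has come means the share that it has made of its change in Wiberg bond order between the path's two ends; energies are electronic, at B3LYP-D3(BJ)/def2-SVP, in the gas phase, counted from the minimum at the reactant end of the path. 26.5 kcal/mol up to the saddle point, -15.5 kcal/mol from end to end of the path. The saddle point in numbers: C9-C8 2.33 Å (bond order 0.32) and O7-C6 1.96 Å (bond order 0.40). On the mean the two forming and breaking bonds have come 45% of their way at the saddle point; the 2,117 steps of its class computed alike show a median of 44%, eight of ten between 37% and 54%: this step lies inside that span. Halved at the median of their reaction energies, -16.3 kcal/mol, these steps show a median of 41% at the saddle points of the more downhill half and of 46% in the other half: in this class the bonds have come less far at the saddle points of the more downhill steps; this step is of the less downhill half. Over 87 classes computed alike the classes' saddle points lie at a median of 27% in the most downhill third of the classes, by their median reaction energies (-107.9 kcal/mol to -31.5 kcal/mol), of 39% in the middle third and of 51% in the third at the uphill end (-9.5 kcal/mol to +39.7 kcal/mol); this step's class, at -16.3 kcal/mol, stands in the middle third; for related steps textbooks know this direction, the more downhill the earlier the saddle point, as the Hammond postulate. In this step's class the bonds have come within 10 points of the class's median in eight of ten or more of the steps: so much to allow for on a next step of the class; less far the more downhill that next step is.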